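As drawn, `[H]/[N:2]=[CH:5]\C.C/[CH:6]=[CH:7]\N>>C[CH:5]1[NH:2][CH:7](N)[CH:6]1C` carries a methyl group on C5, a methyl group on C6 and an amino group on C7. The steps of one class all share one pattern of changing bonds between the same elements; in this step a carbon-carbon bond forms, a carbon-nitrogen bond forms, a carbon-carbon double bond becomes a single bond and a carbon-nitrogen double bond becomes a single bond; the members are steps that start from two molecules, taken from a public data set and computed anew. For the class it counts which bonds change and which of them share an atom, nothing else in the molecules; no member has more than 10 non-hydrogen atoms.

The first molecule, `[H]/[N:2]=[CH:5]\C`, is an imine: N2 carries one hydrogen and a double bond to C5, and C5 carries one hydrogen beside its methyl group. The second, `C/[CH:6]=[CH:7]\N`, is an enamine: C6 and C7 share the double bond, each carries one hydrogen, and the amino nitrogen stands directly on C7. Two bonds form between the molecules. C5-C6 joins the imine carbon to the alkene carbon that bears the methyl group, and N2-C7 joins the imine nitrogen to the alkene carbon that bears the amino group. In the same step C7-C6 drops to a single bond and C5-N2 drops to a single bond. In the calculation, N2, C5, C6 and C7 form a ring of four atoms at the saddle point. The product, `C[CH:5]1[NH:2][CH:7](N)[CH:6]1C`, is an azetidine, with a new four-membered ring of one nitrogen and three carbons. In that ring N2 bears one hydrogen, C5 and C6 each bear a methyl group and a hydrogen, and C7 bears the amino group and a hydrogen.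

Barriers from the separated molecules, in electronic energy, in the gas phase, on geometries optimised at B3LYP-D3(BJ)/def2-SVP. Between B3LYP/def2-SVP and B3LYP-D3(BJ)/def2-SVP this step's barrier moves by -6.0 kcal/mol: from 55.1 kcal/mol to 49.1 kcal/mol. Of its class 85 steps are computed alike: for them that move has a median of -7.2 kcal/mol, and eight of ten lie between -8.4 kcal/mol and -5.9 kcal/mol: this step lies inside that span. For a next step of this class computed alike, add the class's median to its barrier at B3LYP/def2-SVP and allow 1.3 kcal/mol either way for the barrier at B3LYP-D3(BJ)/def2-SVP: of the steps counted, eight of ten or more bear that out. 6.0 kcal/mol is this step's miss with nothing added, 1.2 kcal/mol its miss with the median added (55.1 kcal/mol gives 47.9 kcal/mol, against 49.1 kcal/mol at B3LYP-D3(BJ)/def2-SVP); the second is within the allowance. This step belongs to the 85 steps counted.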